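Which bonds does this step make and lose, and between which labelled atoms? On the left of `COc1cccc([C:1]#[N+:8][CH2-:4])c1.C[C:6](C(F)(F)F)=[O:5]>>COc1cccc([C:1]2=[N:8][CH2:4][O:5][C@@:6]2(C)C(F)(F)F)c1`, C1 of the nitrile ylide carries a phenyl ring with a methoxy group meta to that carbon's point of attachment, C4 at the other end of the ylide is a methylene group, and C6 of the ketone carries a methyl group and a trifluoromethyl group. As drawn, from left to right, this step is a 1,3-dipolar cycloaddition of a nitrile ylide to a carbonyl group. The left side holds two molecules. The nitrile ylide is a chain of the three atoms C1, N8 and C4, in which C1 is triple-bonded to N8, N8 carries the formal positive charge and C4 carries the formal negative charge. The ketone has its carbonyl group between the two groups on C6, with C6 double-bonded to O5. The right side holds one neutral molecule, with a five-membered ring built from C1, N8, C4, O5 and C6. Two bonds form: C1-C6 links the aryl-bearing carbon of the ylide to the carbonyl carbon, and C4-O5 links the methylene carbon to the carbonyl oxygen. None of the drawn connections breaks. C6-O5 drops to a single bond. The carbon-nitrogen triple bond of the ylide is drawn as a double bond in the product, and the two formal charges are gone. C6 has four different neighbours in the product, namely C1, O5, the methyl group and the trifluoromethyl group, and the product is drawn with one configuration at that centre. A reaction energy is the difference between the separate, relaxed molecules of the two sides; all energies are electronic energies in the gas phase; the geometries come from B3LYP-D3(BJ)/def2-SVP and stay the same at both levels. From B3LYP-D3(BJ)/def2-SVP to B3LYP-D3(BJ)/def2-TZVP this step's reaction energy goes from -59.6 kcal/mol to -52.2 kcal/mol; that is a shift of +7.4 kcal/mol. Over 66 counted steps of this class, the shift has a median of +5.1 kcal/mol, eight of ten from +3.9 kcal/mol to +7.3 kcal/mol; this step, one of those counted, lies over that span. As to a further step of the class, add 5.1 kcal/mol to its reaction energy at B3LYP-D3(BJ)/def2-SVP to estimate the one at B3LYP-D3(BJ)/def2-TZVP, allowing 2.2 kcal/mol (how far that span reaches from its median); the margin is on the shift between the two levels alone, not on how accurate either level is. Worked on this step, -59.6 kcal/mol plus 5.1 kcal/mol makes -54.5 kcal/mol; at B3LYP-D3(BJ)/def2-TZVP the calculation gives -52.2 kcal/mol, a gap of 2.3 kcal/mol, outside the margin; taken over unchanged, the value at B3LYP-D3(BJ)/def2-SVP would lie 7.4 kcal/mol from the one at B3LYP-D3(BJ)/def2-TZVP. This step's reaction energy is better taken from ωB97M-V/def2-TZVP, which on the same geometries gives -64.0 kcal/mol.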